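`O=[C:9]=[CH:2]Br.COCC[CH:5]=[O:1]`

The forecaster's first thought on seeing the structures was that C9, the central carbon of the ketene, should be strongly electrophilic, and that O1 should be the nucleophilic end of its partner. As drawn, from left to right, this step is a [2+2] cycloaddition of a ketene with a carbonyl compound to a beta-lactone. Partner A is `O=[C:9]=[CH:2]Br`, which bears C2 and C9, and partner B is `COCC[CH:5]=[O:1]`, which bears O1 and C5.

What can be read off the drawing before anything is estimated? Two bonds form, C2-C5 and C9-O1. C2-C9 drops to a single bond, and so does C5-O1. C2 carries the bromine, C5 carries the methoxyethyl chain, and C9 keeps its own carbonyl oxygen. The product is drawn with a four-membered ring.

The forecaster reasoned that the bromine would pull electron density from the ketene and make C9 still more electrophilic. It reasoned that the same bromine would leave C2 slower to close onto C5. The forecaster expected C9-O1 to be rather short at the transition state, with C2-C5 still long, since that bond would only be starting to form. The forecaster concluded that one bond running on while the other lagged would put the transition state near the middle of the path, and so called it central. The cost was the remaining question. The forecaster reasoned that bringing two molecules together would add a cost in free energy to the electronic barrier, and that the bromine would activate the ketene. From these two thoughts the forecaster inferred a figure for the barrier above the separated molecules.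

What has to be known to test all this? The distances at the saddle point, how far each new bond has come there, and the height of the climb. Each of these needs a calculation, and the first requirement is a real saddle point between the two sides. The calculation locates a transition state with a single imaginary frequency of 267i cm-1.

How far apart are the two carbons at that point? The optimised structure has C2-C5 at 2.51 Å at the transition state. The forecast of 2.35 Å for C2-C5 came out 0.16 Å too short. And the new carbon-oxygen contact? The same structure has C9-O1 at 1.54 Å. The forecast of 1.85 Å for C9-O1 came out 0.31 Å too long. A distance needs a reference, and the finished ring supplies one, with C2-C5 at 1.55 Å at the product end of the path and C9-O1 at 1.37 Å.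

Distances alone leave open how much bonding exists at the saddle point, so a scale is needed. Here the bond orders are of Wiberg's kind, in the IAO basis and the charges are IAO charges, at B3LYP-D3(BJ)/def2-SVP. What does that scale say of the two new bonds? The saddle point has C2-C5 with a bond order of 0.31 at the transition state and C9-O1 with a bond order of 0.69. And what of the two bonds that were double in the reactants? The calculation has C2-C9 with a bond order of 1.30 at the transition state and C5-O1 with a bond order of 1.33.

How much of the whole change does this represent? C2-C5 has made 31% of its change in bond order, and C9-O1 has made 66% of its change in bond order. The two forming bonds have made 48% of their change in bond order on average. The blind forecast that the transition state would be central holds: the saddle point is central.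

Is there anything between the two sides besides this saddle point? The path runs in one stage. As for the sequence, along the path C9-O1 changes before C2-C5. What moves in the motion across the saddle point? C2-C5 makes up 70% of the stretching of the two forming bonds in the imaginary mode, and C9-O1 makes up 30% of the stretching of the two forming bonds in the imaginary mode.

That leaves the energy, and any figure for it needs its terms stated. The level is ωB97M-V/def2-TZVP//B3LYP-D3(BJ)/def2-SVP in the gas phase and the energies are given in free energy (low modes after Grimme, 1 atm), unless something else is named; a barrier is counted from the separated molecules. What does the step yield from end to end? The calculation gives a reaction energy of -19.0 kcal/mol in free energy (low modes after Grimme, 1 atm) between the separate, relaxed molecules of the two sides at ωB97M-V/def2-TZVP//B3LYP-D3(BJ)/def2-SVP in the gas phase. And what does it cost to reach the saddle point? Crossing it takes a barrier of 41.7 kcal/mol in free energy (low modes after Grimme, 1 atm) above the separated molecules at ωB97M-V/def2-TZVP//B3LYP-D3(BJ)/def2-SVP in the gas phase. The blind forecast of 30.0 kcal/mol for the barrier in free energy (low modes after Grimme, 1 atm) above the separated molecules at ωB97M-V/def2-TZVP//B3LYP-D3(BJ)/def2-SVP in the gas phase came out 11.7 kcal/mol too low.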